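Here is the problem we put on the board: `C[C:3](C)([N:4]=[CH2:5])[NH2:7]>>C[C:3](C)=[N:4][CH2:5][NH2:7]`. How high is the barrier above the reactant, and how long are N7-C5 and C3-N7 at the transition state? We want the answer in the following convention. The energies are electronic energies at B3LYP-D3/TZVP in the gas phase, each side as the set optimised it: the energies and the saddle point come from the RGD1 data set, which assigned the saddle point to this reaction with a trained classifier and reports no path followed from it at a DFT level. Ours are the bond orders (Wiberg, IAO basis) and the IAO charges, at B3LYP-D3(BJ)/def2-SVP on the set's geometries.

We begin with the drawings. In the reactant, C3 carries two methyl groups, the amino nitrogen N7 and the imine nitrogen N4, and N4 is doubly bonded to the methylene carbon C5. In the product, N7 sits on C5, and the double bond lies between C3 and N4. So N7-C5 forms and C3-N7 breaks, while C5-N4 drops to a single bond and C3-N4 rises to a double bond. The reacting atoms C3, N4, C5 and N7 form a ring of four atoms at the transition state.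

How does the amino group sit between its two carbons there? The optimised saddle point shows lengths of 1.68 Å for N7-C5 and 1.62 Å for C3-N7 at the transition state. Which of the two bonds has changed by the greater share? In bond-order terms, N7-C5 has made 71% of its change in bond order, and C3-N7 has made 20% of its change in bond order.

How high is the climb? The calculation gives a barrier above the reactant that comes to 60.0 kcal/mol. What is the reaction energy? The computed result is a reaction energy that comes to -1.2 kcal/mol. For the way back we have a reverse barrier above the product that comes to 61.1 kcal/mol.

Answer: a barrier of 60.0 kcal/mol above the reactant at B3LYP-D3/TZVP; N7-C5 at 1.68 Å and C3-N7 at 1.62 Å at the transition state.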